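Which bonds have to be made and broken in the step `O=c1o[cH:6][c:3](Cl)[cH:7][cH:4]1.CS[C:8]#[CH:2]>>CS[C:8]1=[CH:2][C@@H:4]2C(=O)O[C@H:6]1[C:3](Cl)=[CH:7]2`, and where does this step stand in its class?

The step drawn here, read from left to right, is a Diels-Alder reaction of a 2-pyrone with an alkyne.

C4-C2 and C6-C8 have to be made, and the drawing marks no bond between the labelled atoms as broken. The left side holds two molecules. The pyrone `O=c1[cH:4][cH:7][c:3](Cl)[cH:6]o1` is a six-membered ring of five carbons and one oxygen, a cyclic ester with its carbonyl carbon between the ring oxygen and C4; C6 stands on the other side of that oxygen, and C3, between C6 and C7, bears the chlorine. The alkyne `[CH:2]#[C:8]SC` is terminal: C2 bears a hydrogen and C8 a methylthio group. The right side holds one molecule, the bicycle `CS[C:8]1=[CH:2][C@H:4]2[CH:7]=[C:3](Cl)[C@@H:6]1OC2=O`, whose bridgeheads C4 and C6 are linked by three bridges of two atoms each: C2 and C8, C7 and C3, and the ester's carbonyl carbon and oxygen. The new bonds put C2, with its hydrogen, on C4, and C8, with its methylthio group, on C6, the carbon that bears the ester oxygen. C2-C8, a triple bond on the left, is a double bond on the right. C7-C3 rises to a double bond, and C4-C7 and C3-C6 each drop to a single bond. Both bridgeheads are drawn as stereocentres, each with one hydrogen.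

The comparison is of electronic energies in the gas phase; each reaction energy is taken between the separate, relaxed molecules of the two sides; one set of geometries, optimised at B3LYP-D3(BJ)/def2-SVP, serves both levels. This step's reaction energy is -42.5 kcal/mol at B3LYP-D3(BJ)/def2-SVP and -44.1 kcal/mol at ωB97M-V/def2-TZVP; the shift is -1.6 kcal/mol. In this class, with 389 steps counted, the shift has its median at -2.1 kcal/mol; -3.2 kcal/mol to -1.2 kcal/mol holds eight of ten; this step is among those counted and lies inside that span. On a further step of the class, take 2.1 kcal/mol off its reaction energy at B3LYP-D3(BJ)/def2-SVP to estimate the one at ωB97M-V/def2-TZVP, with a margin of 1.1 kcal/mol (how far that span reaches from its median); the margin tells how well the one level can stand in for the other in this class, not how accurate either is. This step by the rule: -42.5 kcal/mol less 2.1 kcal/mol comes to -44.6 kcal/mol; the value computed at ωB97M-V/def2-TZVP is -44.1 kcal/mol, 0.5 kcal/mol away, inside the margin.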